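Which bonds change in `FC(F)[CH2:9][OH:3].Fc1cccc([N:7]=[CH2:8])c1>>FC(F)[CH:9]=[O:3].Fc1cccc([NH:7][CH3:8])c1`, and how is the barrier of this step corrected?

The step drawn here, read from left to right, is an uncatalysed transfer of two hydrogens from an alcohol to an imine.

H9-C8 and H3-N7 have to be made, and H9-C9 and O3-H3 have to be broken. The alcohol carries its hydroxyl group on C9, and in that group O3 holds H3. C9 also bears H9, a second hydrogen and a difluoromethyl group. The imine has a double bond between N7 and C8. C8 is a methylene end with two hydrogens, and N7 is bonded to a benzene ring that has a fluorine meta to it. H9 passes from C9 to the imine carbon C8, and H3 passes from O3 to the imine nitrogen N7. The two hydrogens leave adjacent atoms and arrive on adjacent atoms. In the aldehyde that results, C9-O3 rises to a double bond. In the secondary amine, C8-N7 drops to a single bond, C8 is now a methyl carbon, and N7 bears the former H3.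

Harmonic frequencies, geometries and energies all come from B3LYP-D3(BJ)/def2-SVP, gas phase; both barriers are heights above the separated molecules; throughout this class two molecules meet at the saddle point. A barrier with zero-point energy is the electronic barrier plus the change in the energy that vibrations retain at absolute zero. This step's barrier goes from 15.9 kcal/mol in electronic energy to 14.0 kcal/mol with zero-point energy: by -1.9 kcal/mol. Counted over 188 of the class's steps, the correction has a median of -1.7 kcal/mol; the middle four fifths reach from -2.2 kcal/mol to -1.0 kcal/mol; the step told here lies inside that range. A margin of 0.7 kcal/mol around the electronic barrier less 1.7 kcal/mol took in at least four in five of these steps: keep it for a further step. 15.9 kcal/mol less 1.7 kcal/mol leaves 14.2 kcal/mol; computed: 14.0 kcal/mol; the gap, 0.2 kcal/mol, lies inside the margin. On the same geometries the more reliable ωB97M-V/def2-TZVP gives this step an electronic barrier of 28.2 kcal/mol.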